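Look first at the groups on and next to the reacting atoms in `C[CH:5]([N:6]=[O:4])[CH2:8]O>>C/[CH:5]=[N+:6](\[O-:4])[CH2:8]O`. A carbon-nitrogen bond forms, a carbon-carbon bond breaks, a carbon-nitrogen single bond becomes a double bond and a nitrogen-oxygen double bond becomes a single bond: this step and the other members of its class, steps that start from one molecule, taken from a public data set and computed anew, share this pattern of bonds. In the steps of one class the same bonds change and the same ones share an atom; the members have at most 8 non-hydrogen atoms. What molecule do you have on the left? It is a chain of three carbons with a nitroso group on the middle carbon and a hydroxyl group at one end. What do you find on C5? It carries a methyl group, a hydrogen, the nitrogen N6 and the carbon C8. N6 has two neighbours, C5 and O4, and its double bond goes to O4. C8 is a methylene carbon bearing the hydroxyl group. No formal charge is drawn anywhere in this molecule. Which bonds change? C5-C8 breaks and C8-N6 forms. N6-O4 drops to a single bond, and C5-N6 rises to a double bond. Where are the reacting atoms at the saddle point? There C5, N6 and C8 form a three-membered ring, and O4 lies outside it. And what is new on the right? You now have a nitrone: N6 bears C8 with its hydroxyl group and a positive formal charge, O4 bears the negative formal charge, and C5 has three neighbours. In this class one molecule passes through the saddle point; its barriers here are measured from the minimum at the reactant end of the path, at B3LYP-D3(BJ)/def2-SVP, gas phase, on that level's own geometries and harmonic frequencies. The zero-point energy is the vibrational energy left at absolute zero; the saddle point's share less the starting point's is added to the electronic barrier. In electronic energy the barrier is 44.7 kcal/mol, with zero-point energy 43.1 kcal/mol: this step's correction comes to -1.6 kcal/mol. The class is counted over 31 steps: their median correction is -1.7 kcal/mol, and four in five of them fall between -2.4 kcal/mol and -1.0 kcal/mol; the step told here lies inside that range. The rule to carry over: electronic barrier less 1.7 kcal/mol gives the barrier with zero-point energy, within 0.7 kcal/mol for at least four in five counted steps. On this step the rule predicts 43.0 kcal/mol, the calculation finds 43.1 kcal/mol, 0.1 kcal/mol away, inside the margin.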